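Start with the groups as drawn: `C[CH:8]=[N+:5]=[N-:1].CO[C:7](C)=[CH2:6]>>CO[C@@:7]1(C)[N:1]=[N:5][C@H:8](C)[CH2:6]1`. C8 carries a methyl group and a hydrogen, and it is bonded to N5, which bears the formal plus charge; N1 at the end of the chain bears the formal minus. In the other molecule, C7 carries a methoxy group and a methyl group, and C6 next to it is a methylene end.

The step drawn here, read from left to right, is a 1,3-dipolar cycloaddition of a diazo compound to an alkene.

The product holds a ring of five atoms. It runs through C7, N1, N5, C8 and C6. Two bonds form to close it, C8-C6 and N1-C7. C6-C7 drops to a single bond, and C8-N5 drops to a single bond as well. So the ring carbon with the methoxy and methyl groups sits next to N1, and the ring carbon with the single methyl group sits next to N5. The product is drawn with a fixed configuration at both C7 and C8.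

For a chemist weighing up this reaction, the open matters are where the transition state lies and how high it stands. Both are matters of energy and bond order along the path, so the terms come now. A word on the numbers: the charges are IAO charges and the bond orders are of Wiberg's kind, in the IAO basis. What follows is electronic energy at B3LYP-D3(BJ)/def2-SVP in the gas phase, with each barrier counted from the complex of the two partners, wherever nothing else is named.

Now watch the two pairs of atoms that the drawing says must join, C8 with C6 and N1 with C7. 26% of the way along the stretch of the path in which the bonds change, the electronic energy at B3LYP-D3(BJ)/def2-SVP in the gas phase lies 18.3 kcal/mol above the complex of the two partners; C8-C6 measures 2.30 Å (bond order 0.25), N1-C7 measures 2.46 Å (0.18).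

Where does the transition state lie? 32% of the stretch of the path in which the bonds change lies before the transition state.

How far have the forming bonds changed at that point? The two forming bonds have made 31% of their change in bond order at the transition state, on average: by that measure (under 40% early, over 60% late) it is early; where it lies on the way, in per cent of the stretch, is another measure.

How high does that transition state stand? The calculation gives a barrier that comes to 18.9 kcal/mol in electronic energy above the complex of the two partners at B3LYP-D3(BJ)/def2-SVP in the gas phase. Alongside it stands a barrier that comes to 21.0 kcal/mol in electronic energy above the complex of the two partners at ωB97M-V/def2-TZVP//B3LYP-D3(BJ)/def2-SVP in the gas phase.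

Then look again at C8-C6 and N1-C7. 77% of the way along the stretch of the path in which the bonds change, the electronic energy at B3LYP-D3(BJ)/def2-SVP in the gas phase lies 9.6 kcal/mol below the complex of the two partners; C8-C6 measures 1.65 Å (bond order 0.92), N1-C7 measures 1.97 Å (0.66). At 77% of that stretch the path is not yet at its end: the energy there lies 19.8 kcal/mol above the minimum at the product end of the path. The calculation assigns the step a reaction energy of -29.4 kcal/mol in electronic energy between the minima at the two ends of the path at B3LYP-D3(BJ)/def2-SVP in the gas phase. On the same geometries the more reliable ωB97M-V/def2-TZVP gives this step a reaction energy of -38.2 kcal/mol.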